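Read the reactant as drawn: `[H]/N=[C:9](/[N:7]=[C:1](C)[CH3:2])[CH3:6]`. Two carbon-nitrogen double bonds sit next to each other, joined through N7. On one side C1 is doubly bonded to N7 and carries two methyl groups, one of them C2 with its hydrogen H2. On the other side C9 is singly bonded to N7, carries the methyl group C6 and is doubly bonded to a terminal nitrogen that bears one hydrogen. In the labelling of the other channel, `[H]/[N:3]=[C:9](\C)[N:7]=[C:1](C)[CH3:2]`, that terminal nitrogen is N3.

From this one molecule there are two channels to tell. Channel 2 gives methane and a cumulated product: `[H]/N=[C:9](/[N:7]=[C:1](C)[CH3:2])[CH3:6]>>[CH4:6].C[C:1]([N:7]=[C:9]=N)=[CH2:2]`. The bond C6-H2 forms, C2-H2 breaks and C6-C9 breaks. C2-C1 rises to a double bond, C1-N7 drops to a single bond and C9-N7 rises to a double bond. The reacting atoms make a ring of six at the transition state. Channel 1 keeps everything in one molecule: `[H]/[N:3]=[C:9](\C)[N:7]=[C:1](C)[CH3:2]>>C[C-:1]=[N+:7]=[C:9](C)[NH:3][CH3:2]`. Here C2-N3 forms and C2-C1 breaks. C9-N3 drops to a single bond and C9-N7 rises to a double bond. The product is drawn with a negative formal charge on C1 and a positive one on N7, and the ring of reacting atoms at the transition state has five members.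

What would one say from the drawings alone? The forecaster reasoned that a saturated methyl carbon should migrate badly, because it would have to keep one bond while beginning another with an orbital that points at neither partner. The forecaster thought that the charge-separated product of channel 1 would get only weak support from its neighbours, and that no solvent would be there to help. For channel 2 the forecaster pictured a hydrogen handed over in a geometrically comfortable ring, and it reasoned that neutral closed-shell fragments should come out. The forecaster argued that breaking a carbon-carbon bond would keep this barrier high as well. The forecaster expected that channel 2 would have the lower barrier by a clear gap.

Before any energy, the conventions: the level is B3LYP-D3/TZVP in the gas phase and the energies are given in electronic energy, unless something else is named; a barrier is counted from the reactant as the data set optimised it on its own. The energies are the RGD1 data set's own, at B3LYP-D3/TZVP; the set assigned each saddle point to its reaction with a trained classifier and reports no path followed from any of them at a DFT level; bond orders and charges are ours, at B3LYP-D3(BJ)/def2-SVP on the data set's geometries. On which barrier sits where: the blind forecast that channel 2 would have the lower barrier holds: the barrier in electronic energy at B3LYP-D3/TZVP in the gas phase (above the reactant as the data set optimised it on its own) on channel 2, 74.2 kcal/mol, is lower than that on channel 1, 92.7 kcal/mol. As for the size of the difference, the blind forecast of 15.0 kcal/mol for the gap by which channel 2 would lie below the other, both barriers taken in electronic energy at B3LYP-D3/TZVP in the gas phase (above the reactant as the data set optimised it on its own), came out 3.5 kcal/mol too small.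

Now the two saddle points, one picture each. The optimised structure for the methane channel has lengths of 1.51 Å for C6-H2 and 1.32 Å for C2-H2 and 2.28 Å for C6-C9 at the transition state of channel 2. A word on terms: by bond order is meant the Wiberg bond order in the IAO basis, by charge the IAO charge, at B3LYP-D3(BJ)/def2-SVP on the data set's geometries. For the carbon-carbon bond against the new bond to hydrogen, C6-C9 is further along than C6-H2 at the transition state of channel 2. Against the old bond to hydrogen, at the transition state of channel 2, C2-H2 is less advanced than C6-C9. The methyl shift shows lengths of 2.03 Å for C2-N3 and 2.45 Å for C2-C1 at the transition state of channel 1. On where the two saddle points stand between their two sides, the transition state is central in both channels.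

The product sides differ too: the reaction energy in electronic energy at B3LYP-D3/TZVP in the gas phase (between the molecules of the two sides, each as the data set optimised it on its own) on channel 1, 42.3 kcal/mol, is higher than that on channel 2, 16.7 kcal/mol.

For the two barriers side by side, the barrier in electronic energy at B3LYP-D3/TZVP in the gas phase (above the reactant as the data set optimised it on its own) of channel 2 lies 18.5 kcal/mol below that of channel 1. No winner is named among these channels: the data set holds further channels from this reactant that are not told here.

C2 is a reacting atom in both channels: it gives up H2 in one and is itself the migrating methyl carbon in the other. In the calculation, the charge on C2 at the transition state of channel 2, -0.42 e, is more negative than that at the transition state of channel 1, -0.37 e. Does the charge on C2 go along with the barrier here? In this pair the lower barrier in electronic energy at B3LYP-D3/TZVP in the gas phase goes with the more negative charge on C2 at the transition state.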